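What has to happen to the bonds in `C[S@:5]([CH2:8][CH3:1])=[N:6]S(=O)(=O)c1ccccc1F>>[CH2:1]=[CH2:8].C[S:5][NH:6]S(=O)(=O)c1ccccc1F`, and what is each molecule on the two sides?

H1-N6 has to be made, while H1-C1 and C8-S5 have to be broken. The step drawn here, read from left to right, is a syn elimination of a sulfilimine over five centres, the nitrogen taking the beta hydrogen, giving an alkene and a sulfenamide. The five centres are H1, C1, C8, S5 and N6.

The reactant, `[CH3:1][CH2:8][S@@:5](C)=[N:6]S(=O)(=O)c1ccccc1F`, has the sulfur atom S5 at its heart. S5 carries a methyl group, an ethyl group joined through its methylene carbon C8, and a double bond to N6, and it is drawn with a stereo mark. The other carbon of the ethyl group, C1, is a methyl end with three hydrogens, and H1 is one of them. N6 has no hydrogen in the reactant. Its second neighbour is the sulfur of a sulfonyl group, which carries two oxygens and a benzene ring with a fluorine on the carbon next to the point of attachment.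

Two molecules stand on the right. The smaller name belongs to `[CH2:1]=[CH2:8]`, ethene: C1-C8 rises to a double bond, and C1 and C8 each hold two hydrogens. The other is the sulfenamide `C[S:5][NH:6]S(=O)(=O)c1ccccc1F`, in which S5 has two neighbours, the methyl carbon and N6, and bears no stereo mark. N6 there holds three atoms: the former H1, S5 and the sulfonyl sulfur. The sulfur-nitrogen bond at S5 is drawn double on the left and single on the right.

The barriers told here are electronic energies, all at B3LYP-D3(BJ)/def2-SVP; each barrier stands above the reactant at its lowest located minimum; the structures are the gas-phase ones throughout, and a solvent model is laid on them in single-point calculations. This step's barrier stands at 25.0 kcal/mol in the gas phase and at 27.3 kcal/mol in a conductor-like polarizable continuum model of toluene: a change of +2.3 kcal/mol. Among the steps counted for the class, 75 in all, this change of medium moves the barrier by +1.7 kcal/mol in the median; +0.7 kcal/mol to +2.5 kcal/mol covers eight of ten steps; this step is one of the counted; it lies within that span. For a further step that belongs to this class, add 1.7 kcal/mol to its barrier in the gas phase to estimate the one in the conductor-like model of toluene; that estimate has a margin of 1.0 kcal/mol, the farthest that the span runs from its median; such a margin leaves the continuum model's own error aside; with 1.0 kcal/mol of margin on 1.7 kcal/mol, eight cases of ten share the sign of the shift, while its size runs from +0.7 kcal/mol to +2.5 kcal/mol. This step's barrier by the rule is 25.0 kcal/mol plus 1.7 kcal/mol, which is 26.7 kcal/mol, beside 27.3 kcal/mol computed in the conductor-like model of toluene, so that 0.6 kcal/mol lies between the two, inside the margin; the barrier in the gas phase, left as it is, lies 2.3 kcal/mol from the value computed in the conductor-like model of toluene. On the same geometries the more reliable ωB97M-V/def2-TZVP gives this step a gas-phase barrier of 36.4 kcal/mol.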